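At the reactant end of the path stand two separate molecules, with every bond as on the left of this scheme: `COC(=O)[CH:8]=[N+:4]=[N-:7].CCC[C:3]#[C:9]C>>CCC[C:3]1=[C:9](C)[C@H:8](C(=O)OC)[N:4]=[N:7]1`. The step drawn here, read from left to right, is a 1,3-dipolar cycloaddition of a diazo compound to an alkyne.

I read the left side as I read any starting material. The diazo compound has C8 carrying one hydrogen and the ester group, and C8 is joined to N4, which is joined to the end nitrogen N7. N4 bears a formal positive charge and N7 a formal negative charge. The alkyne has a methyl group on C9 and a propyl chain on C3.

The right side carries no formal charge. Two bonds form: C8-C9, which ties the carbon of the diazo compound to the methyl-bearing end of the alkyne, and N7-C3, which ties the end nitrogen to the propyl-bearing end. The right side shows a ring of five atoms. Going round it, one meets C3, C9, C8, N4 and N7. In that ring C8-N4 drops to a single bond, and C9-C3, a triple bond on the left, stands as a double bond. C8 keeps its hydrogen and its ester group and now has four different neighbours.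

What I want from the calculation is the path through these changes, with heights on it. Here the level is B3LYP-D3(BJ)/def2-SVP in the gas phase, energies are told in electronic energy and a barrier is measured from the complex of the two partners, save where something else is named. By bond order is meant the Wiberg bond order in the IAO basis.

Take the two pairs of atoms that have to join, C8 with C9 and N7 with C3: at 1% of the stretch of the path in which the bonds change, the electronic energy at B3LYP-D3(BJ)/def2-SVP in the gas phase is 15.6 kcal/mol above the complex of the two partners, with C8-C9 at 2.64 Å (bond order 0.05), N7-C3 at 2.55 Å (0.06).

Where does the transition state lie? The transition state comes at 33% of the stretch of the path in which the bonds change.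

How high is that top? The calculation finds a barrier that comes to 25.1 kcal/mol in electronic energy above the complex of the two partners at B3LYP-D3(BJ)/def2-SVP in the gas phase. Right beside it stands a barrier that comes to 27.2 kcal/mol in electronic energy above the complex of the two partners at ωB97M-V/def2-TZVP//B3LYP-D3(BJ)/def2-SVP in the gas phase.

How far have the two new bonds come there? At the transition state the two forming bonds stand, on average, at 28% of their change in bond order; under 40% counts as early and over 60% as late, so it is early; the per cent of the stretch measures something else, the place on the way. Along the path the bonds change in one stage.

Now look again at C8-C9 and N7-C3: at 99% of the stretch of the path in which the bonds change, the electronic energy at B3LYP-D3(BJ)/def2-SVP in the gas phase is 28.1 kcal/mol below the complex of the two partners, with C8-C9 at 1.55 Å (bond order 0.96), N7-C3 at 1.52 Å (1.01).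

At 99% of that stretch the path is not yet at its end: the energy there lies 9.3 kcal/mol above the minimum at the product end of the path. Over the whole step the calculation arrives at a reaction energy that comes to -37.4 kcal/mol in electronic energy between the minima at the two ends of the path at B3LYP-D3(BJ)/def2-SVP in the gas phase.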